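`COC(=O)[CH-:5][S@@+:4](C)[CH2:7][C:2](OC)=[CH2:8]>>COC(=O)[C@@H:5]([CH2:8][C:2](OC)=[CH2:7])[S:4]C`

`COC[C:2](=[CH2:8])[CH2:7][S@@+:4](C)[CH-:5]C(=O)OC>>COC[C:2]([CH2:8][C@@H:5](C(=O)OC)[S:4]C)=[CH2:7]`

The two reactions drawn here belong to one class: read from left to right, each is a [2,3]-sigmatropic rearrangement of an allylic sulfonium or ammonium ylide.

The single change between the two structures lies on C2: the methoxy member carries a methoxy group there, its oxygen bonded directly to C2, and the methoxymethyl member carries a methoxymethyl group, with a methylene carbon between C2 and the oxygen. In each reactant, S4 is a positively charged sulfur bearing three carbon groups: a methyl group, the methylene C7, and C5, a negatively charged carbon that also carries a methyl ester. C7 is bonded to C2, and C2 is joined by a double bond to the terminal methylene C8. In both reactions, the C8-C5 bond forms and the C7-S4 bond breaks in the same step. The C8-C2 bond drops to a single bond, and the C2-C7 bond rises to a double bond. C2 keeps its three neighbours, so the changed group sits next to C7 and C8, the two carbons that exchange a bond to sulfur for none and gain one to C5 respectively. Each product is a neutral sulfide: C5 carries a hydrogen, the methyl ester, S4 with its methyl group, and C8, while C2 holds the changed group and the terminal methylene C7.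

Both media use one set of geometries, optimised in the gas phase; all barriers here are electronic energies from one level, B3LYP-D3(BJ)/def2-SVP; for either member a barrier is the height above the reactant at its lowest located minimum; gaps of 1.0 kcal/mol or less are left uncalled.

The methoxy member's barrier stands at 9.8 kcal/mol and the methoxymethyl member's at 6.6 kcal/mol in the gas phase: the two lie 3.2 kcal/mol apart, and the methoxymethyl member has the lower barrier.

The methoxy member comes to a barrier of 9.4 kcal/mol in a conductor-like polarizable continuum model of acetonitrile, the methoxymethyl member to one of 7.2 kcal/mol; the gap is 2.2 kcal/mol, and the lower barrier is the methoxymethyl member's.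

From the gas phase to the conductor-like model of acetonitrile the methoxy member's barrier moves by -0.4 kcal/mol and the methoxymethyl member's by +0.6 kcal/mol; the methoxymethyl member's barrier less the methoxy member's makes a gap of -3.2 kcal/mol before the change and of -2.2 kcal/mol after, a move of 1.0 kcal/mol.

Over 30 counted pairs, made of 38 reactions of this class, the sizes of the moves have these medians: 0.9 kcal/mol for a barrier, 0.8 kcal/mol for a gap; for eight of ten gaps the move is 1.8 kcal/mol or less; of the 15 pairs whose gap is called in the gas phase, the order in the conductor-like model of acetonitrile is the same in 10, the reverse in none and too close to call in 5; this pair is among those counted.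

If a further pair of this class is in question, the gap in the conductor-like model of acetonitrile is usually found within 1.8 kcal/mol of the gap in the gas phase; a single barrier moves further, though by less than twice as much: 0.9 kcal/mol in the median against 0.8 kcal/mol; these numbers leave aside how near the continuum model comes to the truth.

Worked on this pair: a move of 1.0 kcal/mol, within the allowance of 1.8 kcal/mol; the pair's order holds: the methoxymethyl member has the lower barrier in the gas phase and in the conductor-like model of acetonitrile.

How often such an estimate holds was counted on some computed cases of the class; for further cases it may hold less often.

With the geometries unchanged, a better level, ωB97M-V/def2-TZVP, gives gas-phase barriers of 19.4 kcal/mol for the methoxy member and 14.6 kcal/mol for the methoxymethyl member.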